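Which bonds change in the step below, and what margin does a further step of its class need? In `COc1ccc([CH2:6][C:7][Cl:3])cc1>>COc1ccc(/[CH:6]=[CH:7]\[Cl:3])cc1`, C6 carries a benzene ring with a methoxy group para to the side chain and two hydrogens, one of them H6, and C7 carries the chlorine Cl3. As drawn, from left to right, this step is a 1,2-shift of hydrogen in a singlet carbene. The reactant `COc1ccc([CH2:6][C:7][Cl:3])cc1` is a chlorocarbene: C7 is bonded to two atoms, C6 and Cl3, and bears no hydrogen. C6 is a methylene carbon between the ring and C7. The product `COc1ccc(/[CH:6]=[CH:7]\[Cl:3])cc1` is an alkene with the chlorine at one end and the methoxy-bearing benzene ring at the other; as drawn, ring and chlorine stand cis across the double bond. Each alkene carbon bears one hydrogen. On the product side H6-C7 is the new bond and H6-C6 is gone: H6 passes from C6 to C7. C6-C7, drawn single in the reactant, rises to a double bond. C7 now has three partners, C6, Cl3 and the former H6, and C6 has three as well: the ring carbon, C7 and its remaining hydrogen. Both levels are run on one set of geometries, from B3LYP-D3(BJ)/def2-SVP; reaction energies are differences between the reactant and the product, each at its lowest located minimum; the energies are electronic, in the gas phase. From B3LYP-D3(BJ)/def2-SVP to B3LYP-D3(BJ)/def2-TZVP this step's reaction energy goes from -64.9 kcal/mol to -62.7 kcal/mol; that is a shift of +2.2 kcal/mol. Among the 117 steps counted for this class, the median shift is +1.5 kcal/mol and eight of ten fall between +0.7 kcal/mol and +2.2 kcal/mol; this step, one of those counted, lies at the upper end of that span. As to a further step of the class, its reaction energy at B3LYP-D3(BJ)/def2-SVP plus 1.5 kcal/mol stands for the one at B3LYP-D3(BJ)/def2-TZVP, usually to within 0.8 kcal/mol (how far the span above reaches from its median); what the margin covers is the shift's spread among the counted steps, not the error of either level. For this step the rule yields -64.9 kcal/mol plus 1.5 kcal/mol, that is -63.4 kcal/mol; the calculation at B3LYP-D3(BJ)/def2-TZVP has -62.7 kcal/mol; 0.7 kcal/mol apart, inside the margin.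

How often such an estimate holds was counted on some computed cases of the class; for further cases it may hold less often.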